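The acceptor `C=C(C)[C:6](=[O:5])O` carries its carboxyl group on a carbon that also bears a methyl group and a terminal methylene group. Within the carboxyl group, C6 is doubly bonded to O5 and singly bonded to a hydroxyl oxygen. The partner `C[CH2:7][CH3:4]` offers two neighbouring carbons: C7, the middle carbon with a methyl group on it, and C4, a methyl end. With the labels in place the step is `C=C(C)[C:6](O)=[O:5].C[CH2:7][CH3:4]>>C[CH:7]=[CH2:4].C=C(C)[CH:6](O)[OH:5]`. Two hydrogens leave the alkane. C7-H7 breaks and H7-C6 forms, which puts H7 on the carboxyl carbon. C4-H4 breaks and H4-O5 forms, which puts H4 on the oxygen. C7-C4 rises to a double bond and C6-O5 drops to a single bond, so the products are `[CH2:4]=[CH:7]C` and the geminal diol `C=C(C)[CH:6](O)[OH:5]`. At the transition state the reacting atoms H7, C7, C4, H4, O5 and C6 form a ring of six atoms.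

From the structures alone, the forecaster reasoned that both bonds to hydrogen in the alkane are strong and unpolarised. It reasoned that the hydroxyl group and the neighbouring double bond should leave C6 unwilling to take up H7, so a very high barrier was expected. For the sequence, the forecaster pictured O5 as the readier acceptor, and it thought that H4 arriving there would prepare C6 for H7. The bond H4-O5 should then change before C7-H7. The forecaster argued that an energetically costly step should have a late transition state, and it expected the uneven timing to appear as two stages of bond change.

Following the path needs conventions for the energies and for the bond orders. For everything below, the level is B3LYP-D3(BJ)/def2-SVP in the gas phase and the energies are given in electronic energy, unless something else is named; a barrier is counted from the complex of the two partners. As a measure of bonding, the bond orders are of Wiberg's kind, in the IAO basis.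

The place to begin is the reactant end of the path, where the two hydrogens still sit on the alkane and the distances to C6 and O5 are the thing to look at: 2% into the stretch of the path in which the bonds change, the electronic energy at B3LYP-D3(BJ)/def2-SVP in the gas phase stands at 19.2 kcal/mol above the complex of the two partners; H7-C6 is 1.87 Å long (bond order 0.04), H4-O5 is 1.74 Å long (0.05), C7-H7 is 1.09 Å long (0.90), C4-H4 is 1.10 Å long (0.90). The next question is where the top of the path lies, and the transition state lies at 48% of the stretch of the path in which the bonds change. The height of that top comes out as a barrier of 62.6 kcal/mol in electronic energy above the complex of the two partners at B3LYP-D3(BJ)/def2-SVP in the gas phase. On the same geometries the second method gives a barrier of 67.3 kcal/mol in electronic energy above the complex of the two partners at ωB97M-V/def2-TZVP//B3LYP-D3(BJ)/def2-SVP in the gas phase. Against the first of these values, the blind forecast of 65.0 kcal/mol for the barrier in electronic energy above the complex of the two partners at B3LYP-D3(BJ)/def2-SVP in the gas phase was 2.4 kcal/mol too high. As to the character of the saddle point, the blind forecast that the transition state would be late does not hold: judged by how far the bond changes have come, the transition state is central.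

Beyond the top, the lengths to inspect are those of the two bonds to hydrogen on the alkane side, set against the bonds on the carboxyl side: 77% into the stretch of the path in which the bonds change, the electronic energy at B3LYP-D3(BJ)/def2-SVP in the gas phase stands at 51.8 kcal/mol above the complex of the two partners; H7-C6 is 1.10 Å long (bond order 0.82), H4-O5 is 0.98 Å long (0.76), C7-H7 is 1.73 Å long (0.09), C4-H4 is 1.76 Å long (0.10).

What remains is the timing of the bond changes. For the two bonds of the alkane, along the path C7-H7 and C4-H4 change together. The blind forecast that H4-O5 would change before C7-H7 along the path stays open: the calculation does not settle it. On the number of stages, the forecast that the path would run in two stages does not hold: the path runs in one stage.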